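`C/[C:2](O/[CH:5]=[N:3]/N)=[CH:6]/[OH:7]`

Six atoms carry the whole change, and at the saddle point they form a ring: H7, O7, C6, C2, C5 and N3. The step is `C/[C:2](O/[CH:5]=[N:3]/N)=[CH:6]/[OH:7]>>C[C:2]1([CH:6]=[O:7])O[CH:5]1[NH:3]N`. In the reactant `C/[C:2](=[CH:6]/[OH:7])O/[CH:5]=[N:3]/N` the hydroxyl oxygen O7 holds H7 and sits on C6, which is doubly bonded to C2. An ether oxygen links C2 to C5, and C5 is doubly bonded to N3, which carries an amino group. In the product `C[C:2]1([CH:6]=[O:7])O[CH:5]1[NH:3]N` the atoms C2, C5 and the ether oxygen make up a three-membered ring, C6 and O7 have become an aldehyde group on C2, and N3 bears the former H7.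

Read bond by bond, C2-C5 forms and closes the small ring. O7-H7 breaks and N3-H7 forms, so the hydrogen passes from oxygen to nitrogen. C2-C6 drops to a single bond, C6-O7 rises to a double bond, and C5-N3 drops to a single bond.

The saddle point and the minima on both sides were optimised at B3LYP-D3(BJ)/def2-SVP in the gas phase; the two other levels are single points on those geometries. Two questions are open. How high is the climb from the reactant minimum to the saddle point? How does that number move when the level changes? On the convention, what follows is electronic energy at B3LYP-D3(BJ)/def2-SVP in the gas phase wherever nothing else is named, with each barrier counted from the minimum at the reactant end of the path.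

The shifts are taken in the order of the levels. The calculation gives that going from B3LYP-D3(BJ)/def2-SVP to M06-2X/def2-TZVP//B3LYP-D3(BJ)/def2-SVP, in electronic energy in the gas phase, moves the barrier, counted from the minimum at the reactant end of the path, by 0.8 kcal/mol, which counts as about the same. For the next level the calculation gives that going from B3LYP-D3(BJ)/def2-SVP to ωB97M-V/def2-TZVP//B3LYP-D3(BJ)/def2-SVP, in electronic energy in the gas phase, lowers the barrier, counted from the minimum at the reactant end of the path, by 1.7 kcal/mol.

The barriers themselves come in the same order: according to the calculation, the barrier in electronic energy above the minimum at the reactant end of the path in the gas phase, always with the saddle point and the minima on both sides as optimised at B3LYP-D3(BJ)/def2-SVP, comes to 26.8 kcal/mol at B3LYP-D3(BJ)/def2-SVP, 26.0 kcal/mol at M06-2X/def2-TZVP and 25.1 kcal/mol at ωB97M-V/def2-TZVP.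

What remains is the energy of the product minimum against the reactant minimum. At the geometry's own level the calculation gives a reaction energy of 12.9 kcal/mol in electronic energy between the minima at the two ends of the path at B3LYP-D3(BJ)/def2-SVP in the gas phase. The second level yields a reaction energy of 7.2 kcal/mol in electronic energy between the minima at the two ends of the path at M06-2X/def2-TZVP//B3LYP-D3(BJ)/def2-SVP in the gas phase. The third level yields a reaction energy of 5.8 kcal/mol in electronic energy between the minima at the two ends of the path at ωB97M-V/def2-TZVP//B3LYP-D3(BJ)/def2-SVP in the gas phase.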